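How much does the barrier of this step depend on the level of theory I choose?

Start with the bonds in `CC(C)[C:8]#[N+:9][O-:4].CC[C:1]#[CH:5]>>CC[c:1]1[c:8](C(C)C)[n:9][o:4][cH:5]1`: C8-C1 forms and O4-C5 forms, one new bond at each end of the alkyne. No bond is drawn as broken. C8-N9 and C1-C5 are triple bonds on the left and ring bonds on the right. C8, N9, O4, C5 and C1 make up the five-membered ring of the product, where C8 carries the isopropyl group, C1 the ethyl group and C5 its hydrogen. As drawn, from left to right, this step is a 1,3-dipolar cycloaddition of a nitrile oxide to an alkyne.

The saddle point, where the reacting atoms form a ring of five atoms, was optimised at B3LYP-D3(BJ)/def2-SVP in the gas phase, and so were the minima on both sides. Every other level here is a single point on those geometries. Two questions are open. How high does the saddle point stand above the two separated molecules? And how much of that number belongs to the level chosen? Energies are given in electronic energy at B3LYP-D3(BJ)/def2-SVP in the gas phase and a barrier is counted from the separated molecules, unless something else is named.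

Take the shifts one level at a time. With the basis set kept, from B3LYP-D3(BJ)/def2-SVP to B3LYP/def2-SVP//B3LYP-D3(BJ)/def2-SVP the barrier, counted from the separated molecules, rises by 6.5 kcal/mol; both barriers are in electronic energy in the gas phase. For a change of basis set alone, from B3LYP-D3(BJ)/def2-SVP to B3LYP-D3(BJ)/def2-TZVP//B3LYP-D3(BJ)/def2-SVP the barrier, counted from the separated molecules, rises by 2.7 kcal/mol; both barriers are in electronic energy in the gas phase. Now a different name on the same basis set: from B3LYP-D3(BJ)/def2-SVP to PBE0-D3(BJ)/def2-SVP//B3LYP-D3(BJ)/def2-SVP the barrier, counted from the separated molecules, moves by 0.4 kcal/mol: the two values count as about the same; both barriers are in electronic energy in the gas phase. Two levels remain, and each has another basis set as well. From B3LYP-D3(BJ)/def2-SVP to M06-2X/6-311+G(d,p)//B3LYP-D3(BJ)/def2-SVP the barrier, counted from the separated molecules, rises by 5.8 kcal/mol; both barriers are in electronic energy in the gas phase. The final one runs like this: from B3LYP-D3(BJ)/def2-SVP to ωB97X-D/6-311+G(d,p)//B3LYP-D3(BJ)/def2-SVP the barrier, counted from the separated molecules, rises by 5.0 kcal/mol; both barriers are in electronic energy in the gas phase.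

Now the barriers themselves, in the same order. The calculation starts from a barrier of 11.8 kcal/mol in electronic energy above the separated molecules at B3LYP-D3(BJ)/def2-SVP in the gas phase. Next stands a barrier of 18.3 kcal/mol in electronic energy above the separated molecules at B3LYP/def2-SVP//B3LYP-D3(BJ)/def2-SVP in the gas phase. Then comes a barrier of 14.5 kcal/mol in electronic energy above the separated molecules at B3LYP-D3(BJ)/def2-TZVP//B3LYP-D3(BJ)/def2-SVP in the gas phase. The same saddle point also carries a barrier of 12.2 kcal/mol in electronic energy above the separated molecules at PBE0-D3(BJ)/def2-SVP//B3LYP-D3(BJ)/def2-SVP in the gas phase. Beside these stands a barrier of 17.6 kcal/mol in electronic energy above the separated molecules at M06-2X/6-311+G(d,p)//B3LYP-D3(BJ)/def2-SVP in the gas phase. The series closes with a barrier of 16.8 kcal/mol in electronic energy above the separated molecules at ωB97X-D/6-311+G(d,p)//B3LYP-D3(BJ)/def2-SVP in the gas phase.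

What separates the two sides of the reaction, `CC(C)C#[N+][O-]` with `C#CCC` on one and `CCc1conc1C(C)C` on the other? The computed values keep the same order of levels. The series opens with a -79.5 kcal/mol reaction energy in electronic energy between the separate, relaxed molecules of the two sides at B3LYP-D3(BJ)/def2-SVP in the gas phase. Next stands a -72.6 kcal/mol reaction energy in electronic energy between the separate, relaxed molecules of the two sides at B3LYP/def2-SVP//B3LYP-D3(BJ)/def2-SVP in the gas phase. Then comes a -72.8 kcal/mol reaction energy in electronic energy between the separate, relaxed molecules of the two sides at B3LYP-D3(BJ)/def2-TZVP//B3LYP-D3(BJ)/def2-SVP in the gas phase. The same two sides also show a -87.2 kcal/mol reaction energy in electronic energy between the separate, relaxed molecules of the two sides at PBE0-D3(BJ)/def2-SVP//B3LYP-D3(BJ)/def2-SVP in the gas phase. Beside these stands a -78.4 kcal/mol reaction energy in electronic energy between the separate, relaxed molecules of the two sides at M06-2X/6-311+G(d,p)//B3LYP-D3(BJ)/def2-SVP in the gas phase. The series closes with a -79.7 kcal/mol reaction energy in electronic energy between the separate, relaxed molecules of the two sides at ωB97X-D/6-311+G(d,p)//B3LYP-D3(BJ)/def2-SVP in the gas phase.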